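The forecaster thought at once that this would be a costly fragmentation. Let us put the structures on the board while we retell that. The reactant is `C1=C[CH2:7][O:9][CH2:6][CH2:3]C1`, a ring of seven atoms holding one oxygen, and the product is `C(=C/[CH:7]=[O:9])/C[CH2:3][CH3:6]`, an open chain. Between the two drawings, C6-O9 breaks, C7-H7 breaks and C3-H7 forms, C3-H3 breaks and C6-H3 forms. C3 and C6 are neighbours in the ring, so H3 changes hands between adjacent carbons, and O9 is left on C7 alone.

The forecaster reasoned that a hydrogen shift between two neighbouring saturated carbons should be intrinsically expensive. It reasoned that the migrating hydrogen would have to sit over the carbon-carbon bond with scant orbital support. It argued that coupling this shift to a second hydrogen transfer and to the cleavage at oxygen should only add to the cost, so it expected a barrier above what a retro-ene reaction would ask. On geometry, the forecaster pictured C6 taking on cation-like character as the oxygen departs, which it thought would invite H3 over from C3. Given so much reorganisation, the forecaster judged that the transition state should be central, and it expected H3 to sit between its two carbons, somewhat closer to C3 than to C6.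

Now we turn to the calculation, geometry before anything else. At the saddle point the reacting atoms form a ring of six, and we find 1.70 Å for C3-H7 and 1.31 Å for C6-H3 and 1.18 Å for C7-H7 and 2.07 Å for C6-O9 and 1.42 Å for C3-H3 at the transition state. H3 sits closer to C6, so the guess that it would be closer to C3 does not hold. For reference, the calculation gives C3-H3 measuring 1.10 Å in the reactant as the data set optimised it and C6-O9 measuring 1.42 Å. The mode at the saddle point comes out with a single imaginary frequency of 1366i cm-1.

To ask how far each bond has come we need a convention: bond orders are Wiberg bond orders in the IAO basis and charges are IAO charges, at B3LYP-D3(BJ)/def2-SVP on the data set's geometries. Around H3 the calculation gives a C3-H3 bond order of 0.40 at the transition state and a C6-H3 bond order of 0.48. Around H7 it gives a C7-H7 bond order of 0.73 and a C3-H7 bond order of 0.18. For the bond to oxygen: C6-O9 has made 64% of its change in bond order, and C6-O9 is further along than C7-H7 at the transition state. For the two bonds of H7: C7-H7 and C3-H7 are about equally far along at the transition state. For the whole set, the several forming and breaking bonds have made 42% of their change in bond order on average at the transition state, and the calculation gives a synchronicity of 0.74 at the transition state.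

What about the cation-like picture of C6? The charges from the calculation are -0.03 e on C6 in the reactant as the data set optimised it and -0.40 e on O9. At the saddle point they are -0.24 e on C6 at the transition state and -0.55 e on O9. C6 becomes more negative, so by these charges the guess of a cation-like C6 does not hold.

Then the energies, and for these we fix how we count: barriers are counted from the reactant as the data set optimised it; unless something else is named they are given in electronic energy, in the gas phase, at B97-D3/def2-mSVP. The energies at B97-D3/def2-mSVP are those of the data set of Grambow, Pattanaik and Green; the set checked that the motion of the imaginary mode fits the bonds that change and reports no path followed down from the saddle point; bond orders, charges and any energy named at B3LYP-D3(BJ)/def2-SVP are ours, on the data set's geometries. For the forward direction the calculation gives an 85.0 kcal/mol barrier in electronic energy at B97-D3/def2-mSVP in the gas phase (above the reactant as the data set optimised it). Between the two sides it gives a reaction energy of -9.6 kcal/mol in electronic energy at B97-D3/def2-mSVP in the gas phase (between the two sides as the data set optimised them). For the way back it gives a 94.6 kcal/mol reverse barrier in electronic energy at B97-D3/def2-mSVP in the gas phase (above the product as the data set optimised it).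

We go through the verdicts item by item. On the height: the blind forecast of 85.0 kcal/mol for the barrier in electronic energy at B97-D3/def2-mSVP in the gas phase (above the reactant as the data set optimised it) came out exactly right, which counts as a hit. On the look of the saddle point: the blind forecast that the transition state would be central holds: this is a central transition state. On the bond that H3 leaves: the blind forecast of 1.35 Å for C3-H3 at the transition state came out 0.07 Å too short, which counts as a hit. On the bond that H3 makes: the forecast of 1.45 Å for C6-H3 came out 0.14 Å too long, which counts as a hit.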